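`C1CC1[C:4]#[N+:7][CH2-:2].Fc1cc(F)cc([C:9]#[N:8])c1`

I start with what stays put. Both reactions use the same partner, `[CH2-:2][N+:7]#[C:4]C1CC1`. Its cyclopropyl group sits on C4, C4 is triple-bonded to N7, and N7 carries the methylene end, C2. Both reactions also bring a cyano group, C9 triple-bonded to N8.

Here is the first reaction as drawn: `C1CC1[C:4]#[N+:7][CH2-:2].Fc1cc(F)cc([C:9]#[N:8])c1>>Fc1cc(F)cc([C:9]2=[N:8][CH2:2][N:7]=[C:4]2C2CC2)c1`. I read two new bonds off it. C4-C9 forms. C2-N8 forms. The product holds a five-membered ring.

Now the one change. In the first reaction the cyano group belongs to `[N:8]#[C:9]c1cc(F)cc(F)c1`, with a 3,5-difluorophenyl group on C9. In the second it belongs to `[N:8]#[C:9]c1ncco1`, with an oxazol-2-yl group on C9. That second ring has five atoms, and the atom bonded to C9 lies between its oxygen and its nitrogen. So the change sits directly on an atom that takes on a new bond, and one atom away from N8, the other atom of the cyano group.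

I have three questions. What does the swap do to the barrier? What happens to each new bond at the transition state? Where does each reaction end?

I need energies for the first question. What follows is electronic energy at ωB97M-V/def2-TZVP on geometries from B3LYP-D3(BJ)/def2-SVP in the gas phase, with each barrier counted from the separated molecules, wherever nothing else is named. I take the 3,5-difluorophenyl member as my starting point. From the 3,5-difluorophenyl member to the oxazol-2-yl member the barrier in electronic energy above the separated molecules at ωB97M-V/def2-TZVP//B3LYP-D3(BJ)/def2-SVP in the gas phase goes down by 4.3 kcal/mol, from 6.4 kcal/mol to 2.1 kcal/mol.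

Next I go to the transition states. Charges are IAO charges and bond orders are Wiberg bond orders in the IAO basis, at B3LYP-D3(BJ)/def2-SVP. I place both on the path: the transition state is early in both members.

The new group stands on C9. The next bond to ask about is C4-C9, and I note its partner bond beside it. The 3,5-difluorophenyl member shows C4-C9 at 2.24 Å and C2-N8 at 2.43 Å at the transition state of the 3,5-difluorophenyl member. The oxazol-2-yl member shows C4-C9 at 2.27 Å and C2-N8 at 2.61 Å at the transition state of the oxazol-2-yl member. I set the atoms of the cyano group and C4 side by side as well: the two members are about the same in the C4-C9 distance, the charge on C4, the charge on C9 and the charge on N8, all at the transition state.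

That leaves the other new bond, which ends on N8. How do the two members compare in C2-N8? C2-N8 at the transition state of the 3,5-difluorophenyl member, 2.43 Å, is shorter than that bond at the transition state of the oxazol-2-yl member, 2.61 Å.

C2 is the methylene end of the partner. What charge does it carry? The charge on C2 at the transition state of the oxazol-2-yl member, -0.19 e, is more negative than that at the transition state of the 3,5-difluorophenyl member, -0.16 e.

Now I follow each path to its end, at `Fc1cc(F)cc(C2=NCN=C2C2CC2)c1` and at `c1coc(C2=NCN=C2C2CC2)n1`. The reaction energy in electronic energy between the separate, relaxed molecules of the two sides at ωB97M-V/def2-TZVP//B3LYP-D3(BJ)/def2-SVP in the gas phase for the 3,5-difluorophenyl member, -66.2 kcal/mol, is higher than that for the oxazol-2-yl member, -71.8 kcal/mol.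

I go back to the barriers for one more look, with the functional that made the geometries. The barrier in electronic energy above the separated molecules at B3LYP-D3(BJ)/def2-SVP in the gas phase for the oxazol-2-yl member, -0.9 kcal/mol, is lower than that for the 3,5-difluorophenyl member, 4.0 kcal/mol.

Does the barrier go along with the C2-N8 distance at the transition state here?

In this pair the lower barrier in electronic energy above the separated molecules at ωB97M-V/def2-TZVP//B3LYP-D3(BJ)/def2-SVP in the gas phase goes with the longer C2-N8 distance at the transition state.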